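Student: How high is the barrier when `C/C(O)=C(\O)C(N)=O` falls apart into `CC#CO` and `NC(=O)O`, and what does the transition state look like?

Tutor: Let me begin where somebody begins who has only the drawings. The forecaster thought at once of a four-centre fragmentation. It reasoned that the hydroxyl oxygen would slide from one carbon to the other across a small ring. The forecaster argued that such a step should be poorly allowed and should carry a heavy price. It thought that the electrophilic amide carbon would help by accepting the incoming oxygen, and that the amino group would steady the developing carbonyl of the acid. It thought that the second hydroxyl group would feed electron density into the growing triple bond. The forecaster judged that none of this would remove the cost of the small ring, and it expected the barrier accordingly. The forecaster assumed that the two fragments would be less stable than the conjugated starting molecule. It reasoned that a fragmentation running toward less stable products should have a late transition state. It expected both breaking bonds to be stretched to one and the same length there.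

Now the structures themselves, with the labels of `C/[C:3]([OH:2])=[C:6](\O)[C:7](N)=O>>C[C:3]#[C:6]O.N[C:7](=O)[OH:2]`. O2 is the hydroxyl oxygen on C3, the carbon that also carries the methyl group. C3 is double-bonded to C6, which bears the other hydroxyl group and the amide carbon C7. In the step, C7-O2 forms, C6-C7 breaks and C3-O2 breaks. The reacting atoms O2, C3, C6 and C7 close a ring of four atoms at the transition state. What remains of the carbon chain is the alkyne, and C7 leaves with O2 as the acid.

What does it cost to get there? A word on conventions comes before any energy: barriers are counted from the minimum at the reactant end of the path; unless something else is named they are given in electronic energy, in the gas phase, at ωB97M-V/def2-TZVP//B3LYP-D3(BJ)/def2-SVP. Two other functionals were applied to the same geometries. One of them yields a 92.6 kcal/mol barrier in electronic energy above the minimum at the reactant end of the path at B3LYP-D3(BJ)/def2-SVP in the gas phase. The other one returns a 93.4 kcal/mol barrier in electronic energy above the minimum at the reactant end of the path at M06-2X/def2-TZVP//B3LYP-D3(BJ)/def2-SVP in the gas phase. At the reference level the calculation finds a 90.3 kcal/mol barrier in electronic energy above the minimum at the reactant end of the path at ωB97M-V/def2-TZVP//B3LYP-D3(BJ)/def2-SVP in the gas phase. Set against that number, the blind forecast of 62.0 kcal/mol for the barrier in electronic energy above the minimum at the reactant end of the path at ωB97M-V/def2-TZVP//B3LYP-D3(BJ)/def2-SVP in the gas phase came out 28.3 kcal/mol too low. The two ends of the path are separated by a reaction energy of 24.7 kcal/mol in electronic energy between the minima at the two ends of the path at ωB97M-V/def2-TZVP//B3LYP-D3(BJ)/def2-SVP in the gas phase.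

Next the geometry, starting with the carbon-carbon bond that has to go. The optimised reactant has C6-C7 at 1.47 Å at the reactant end of the path, and the saddle point has C6-C7 at 1.66 Å at the transition state. For this bond, the forecast of 1.95 Å for C6-C7 came out 0.29 Å too long. Then the carbon-oxygen bond that is given up. It starts with C3-O2 at 1.36 Å at the reactant end of the path and reaches C3-O2 at 2.11 Å at the transition state. The forecast of 1.95 Å for C3-O2 came out 0.16 Å too short. The new bond shows C7-O2 at 1.55 Å, on its way to C7-O2 at 1.34 Å at the product end of the path.

How far has each bond come at the saddle point? Lengths alone do not tell that, and bond orders are the tool; by bond order is meant the Wiberg bond order in the IAO basis, by charge the IAO charge, at B3LYP-D3(BJ)/def2-SVP. In these terms, C3-O2 stands at 76% of its change in bond order at the transition state, and C7-O2 stands at 64% of its change in bond order. For the carbon-carbon bond, C6-C7 stands at 38% of its change in bond order. Side by side, the bond order of C6-C7 at the transition state, 0.65, is larger than that of C3-O2, 0.26. The bond between the two alkene carbons has a C6-C3 bond order of 1.92 at the transition state. As to how the changes are spread along the path, along the path the bonds change in one stage, with a synchronicity of 0.82 at the transition state. Over the ring as a whole, on average the three forming and breaking bonds stand at 59% of their change in bond order at the transition state. That brings us to your second question, the place of the saddle point between the two ends: the blind forecast that the transition state would be late does not hold: the transition state is central.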